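Student: When these two molecules close a ring, how far have the two new bonds come at the saddle point, and how high is the climb?

Tutor: Start with the drawings. To fix the names, partner A is `C[Si](C)(C)[CH:5]=[N+:7]=[N-:9]`, which bears C5, N7 and N9, and partner B is `[CH2:3]=[CH:8]COC`, which bears C3 and C8. C5 carries a trimethylsilyl group and one hydrogen and is joined to N7; N9 sits at the open end of that chain. On the other side, C8 carries the methoxymethyl group, and C3 is a plain methylene end. The whole change is `C[Si](C)(C)[CH:5]=[N+:7]=[N-:9].COC[CH:8]=[CH2:3]>>COC[C@@H:8]1[C@@H:5]([Si](C)(C)C)[N:7]=[N:9][CH2:3]1`. Two bonds form, C5-C8 and N9-C3. The product is a ring of five atoms, in which the silyl group and the methoxymethyl group stand on neighbouring carbons.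

What would one expect from the structures alone? The forecaster reasoned that the silyl-bearing carbon has to meet the substituted alkene carbon, and that this meeting should keep the carbon-carbon contact long at the saddle point. It reasoned that the nitrogen reaches an open methylene end, so the nitrogen-carbon bond should be the shorter one and the further advanced in bond order. For the climb, the forecaster thought that an allyl ether would give the reaction no great electronic help, and that the silyl group would add some cost.

Now the optimised saddle point, where the reacting atoms form a ring of five. It shows 2.21 Å for C5-C8 and 2.23 Å for N9-C3 at the transition state. On the carbon-carbon contact, the forecast of 2.42 Å for C5-C8 was 0.21 Å too long. The forecast of 2.12 Å for N9-C3 was 0.11 Å too short, which counts as a hit.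

Lengths of unlike bonds are awkward to set side by side, and bond orders help here; bond orders are Wiberg bond orders in the IAO basis and charges are IAO charges, at B3LYP-D3(BJ)/def2-SVP. In these terms C5-C8 stands at 38% of its change in bond order at the transition state, and N9-C3 stands at 34% of its change in bond order. As to which bond has come further, the blind forecast that N9-C3 would be further along than C5-C8 at the transition state does not hold: at the transition state, C5-C8 and N9-C3 are about equally far along. On the position along the path, the transition state is early, and the path runs in one stage.

What does it cost to bend each molecule into that shape? One convention before any energy: unless something else is named, an energy here is an electronic energy at ωB97M-V/def2-TZVP on geometries from B3LYP-D3(BJ)/def2-SVP in the gas phase, and a barrier is counted from the separated molecules. Bending asks unequal amounts of the two: the electronic distortion energy of partner B at B3LYP-D3(BJ)/def2-SVP in the gas phase, 9.5 kcal/mol, is smaller than that of partner A, 21.4 kcal/mol. Against this stands an electronic interaction energy of -20.2 kcal/mol between the two distorted partners at the transition state at B3LYP-D3(BJ)/def2-SVP in the gas phase.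

That leaves the height itself. The calculation finds a 16.0 kcal/mol barrier in electronic energy above the separated molecules at ωB97M-V/def2-TZVP//B3LYP-D3(BJ)/def2-SVP in the gas phase. The step ends at a reaction energy of -34.7 kcal/mol in electronic energy between the separate, relaxed molecules of the two sides at ωB97M-V/def2-TZVP//B3LYP-D3(BJ)/def2-SVP in the gas phase. For the barrier, the blind forecast of 17.0 kcal/mol for the barrier in electronic energy above the separated molecules at ωB97M-V/def2-TZVP//B3LYP-D3(BJ)/def2-SVP in the gas phase was 1.0 kcal/mol too high, which counts as a hit.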